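Which groups sit on the reacting atoms in `Cl[C:7](COC/[CH:3]=[CH:2]/[CH:5]=[CH2:9])=[CH2:8]>>Cl[C@@:7]12COC[C@@H:3]1[CH:2]=[CH:5][CH2:9][CH2:8]2`? C7 bears the chlorine atom and one end of a tether, and it is double-bonded to C8, a plain methylene end. C3 bears the other end of that tether and one hydrogen. The tether itself is a methylene group, an ether oxygen and another methylene group, so three atoms link C3 to C7. C2 and C5 each bear one hydrogen and no other group, and C9 is a further methylene end. The double bonds C2-C3 and C9-C5 flank the single bond C5-C2. That unit is a diene with its ends at C3 and C9, and the double bond C8-C7 is its partner within the same molecule.

Which ends of the diene meet which ends of the alkene? The drawn product settles this. C3 is joined to C7 and C9 is joined to C8, so two bonds form, C3-C7 and C9-C8. The step is an intramolecular Diels-Alder reaction.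

What becomes of the three double bonds of the reactant? C2-C3 drops to a single bond, C9-C5 drops to a single bond, and C8-C7 drops to a single bond. C5-C2 rises to a double bond, the one double bond left in the product. The chlorine atom stays on C7, the hydrogen stays on C3, and the tether keeps its carbon-oxygen bonds.

Which rings does the product contain? A six-membered carbocycle runs through C3, C2, C5, C9, C8 and C7. A five-membered ring runs through C3, C7, the two tether methylene groups and the oxygen. The two rings share the bond C3-C7.

How high is the barrier to this ring closure?

Energies are electronic, at B3LYP-D3(BJ)/def2-SVP; the barrier is counted from the minimum at the reactant end of the path; each number in a solvent rests on single points at the gas-phase geometries and is set against the gas phase; 0.5 kcal/mol or less counts as about the same.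

For this step the calculation finds a barrier of 17.0 kcal/mol in the gas phase.

In the conductor-like model acetonitrile raises the barrier by 0.1 kcal/mol and toluene raises it by 0.1 kcal/mol: both count as about the same as in the gas phase.

In SMD acetonitrile lowers the barrier by 0.2 kcal/mol and toluene lowers it by 0.3 kcal/mol: both count as about the same as in the gas phase.

Which of the two continuum models is used, the conductor-like one or SMD, moves the barrier by no more than 0.5 kcal/mol for either solvent.

By charge is meant the IAO charge.

The labelled atoms are the diene carbons C3, C2, C5 and C9 and the alkene carbons C7 and C8, and at them C3-C7 and C9-C8 form, C5-C2 rises to a double bond, and C2-C3, C9-C5 and C8-C7 drop to single bonds.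

The labelled atoms bear about as much charge, whatever its sign, at the transition state as at the reactant end of the path.

Of every 100 steps computed alike whose labelled atoms bear about as much charge, signs aside, at the transition state, acetonitrile in the conductor-like model lowers the barrier in 51, leaves it about the same in 33 and raises it in 16: this step is one of the 33 with about the same barrier; in SMD acetonitrile leaves this step's barrier about the same.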